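`CC(C)/[CH:7]=[S+:1]/[O-:3].Clc1cccc([C:9]#[CH:5])c1>>CC(C)[C@@H:7]1[S:1][O:3][C:9](c2cccc(Cl)c2)=[CH:5]1`

`CC(C)/[CH:7]=[S+:1]/[O-:3].c1ccc([C:9]#[CH:5])nc1>>CC(C)[C@H:7]1[S:1][O:3][C:9](c2ccccn2)=[CH:5]1`

The pair shown is made of two reactions of a single class: from left to right as drawn, a 1,3-dipolar cycloaddition of a sulfine (a thiocarbonyl oxide) to an alkyne each time.

Common to the 3-chlorophenyl member and the 2-pyridyl member is the sulfine on the left-hand side: C7 carries an isopropyl group and a hydrogen and is doubly bonded to S1, while S1 is bonded to O3, with a formal positive charge on S1 and a formal negative charge on O3. Its partner in each case is a terminal alkyne, in which C5 carries a hydrogen and is triply bonded to C9. The right-hand side of each reaction is one neutral molecule with a ring of five atoms, running from C7 through S1, O3, C9 and C5 back to C7. Two bonds form, C7-C5 and O3-C9, and these close the ring. C7-S1 drops to a single bond, and C5-C9, triple on the left-hand side, is a double bond on the right-hand side. The formal charges on S1 and O3 are gone.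

The one group changed from one member to the other stands on C9, an atom whose bonds change, on both sides of each reaction. In the 3-chlorophenyl member it is a benzene ring with chlorine at the meta position relative to the ring carbon bonded to C9. In the 2-pyridyl member it is a pyridine ring whose nitrogen is bonded directly to that ring carbon. Neither the chlorine nor the nitrogen is bonded to C9 itself.

What is compared throughout is the electronic reaction energy in the gas phase; either member's reaction energy is a difference between the separate, relaxed molecules of the two sides: right-hand side less left-hand side; which member has the lower, that is the more negative, reaction energy is said only for differences above 1.0 kcal/mol; at neither level is a structure relaxed again: reactants and products stand as optimised at B3LYP-D3(BJ)/def2-SVP.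

For the reaction energy at B3LYP/def2-SVP the calculation returns -59.0 kcal/mol for the 3-chlorophenyl member and -62.8 kcal/mol for the 2-pyridyl member, so that the 2-pyridyl member lies 3.8 kcal/mol lower.

At B3LYP-D3(BJ)/def2-SVP the reaction energy of the 3-chlorophenyl member is -67.3 kcal/mol and that of the 2-pyridyl member -70.8 kcal/mol: a difference of 3.5 kcal/mol, and the 2-pyridyl member lies lower.

The 2-pyridyl member's reaction energy less the 3-chlorophenyl member's equals the energy of an exchange on paper, in which the 2-pyridyl member's reaction runs forwards and the 3-chlorophenyl member's backwards.

From B3LYP/def2-SVP to B3LYP-D3(BJ)/def2-SVP, -8.3 kcal/mol is the shift of the 3-chlorophenyl member's reaction energy and -8.0 kcal/mol that of the 2-pyridyl member's: the difference goes from -3.8 kcal/mol to -3.5 kcal/mol, a change of 0.3 kcal/mol.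

In this class, where 566 pairs of 461 reactions are counted, signs aside, the median is 8.4 kcal/mol for a reaction energy's shift and 0.7 kcal/mol for a difference's change, and 1.3 kcal/mol bounds the change in eight pairs out of ten; a lower member can be named at B3LYP/def2-SVP in 429 pairs: at B3LYP-D3(BJ)/def2-SVP the same member is lower in 390, the other in 1, and the call is too close in 38; this pair was itself counted.

Looking ahead to the next pair of this class, the difference at B3LYP-D3(BJ)/def2-SVP can be put equal to the one at B3LYP/def2-SVP, a rule that is off by 1.3 kcal/mol or less eight times out of ten; of the 429 ranked pairs the ranking survives in 390; single reaction energies are shifted at least twice as much, 8.4 kcal/mol against 0.7 kcal/mol in the median; agreement between the two settings is counted; the accuracy of either level is a separate matter.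

This pair's own difference changes by 0.3 kcal/mol between the two settings, within the rule's 1.3 kcal/mol; and the 2-pyridyl member keeps the lower reaction energy from B3LYP/def2-SVP to B3LYP-D3(BJ)/def2-SVP.

How often such an estimate holds was counted on some computed cases of the class; for further cases it may hold less often.

Oxidised sulfur needs a larger basis than def2-SVP. On the same geometries the more reliable ωB97M-V/def2-TZVP gives reaction energies of -54.4 kcal/mol for the 3-chlorophenyl member and -57.3 kcal/mol for the 2-pyridyl member.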